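`c1cc(/[N:1]=[CH:2]/[C:5]2=[C:3]([CH3:9])CCC2)ccn1>>c1cc([NH:1]/[CH:2]=[C:5]2/CCC[C:3]2=[CH2:9])ccn1`

`C1CC(/[N:1]=[CH:2]/[C:5]2=[C:3]([CH3:9])CCC2)C1>>C1CC([NH:1]/[CH:2]=[C:5]2/CCC[C:3]2=[CH2:9])C1`

The two reactions drawn here belong to one class: read from left to right, each is a [1,5] sigmatropic shift of hydrogen from a methyl group, cis to the imine carbon and facing the lone pair of nitrogen, to the nitrogen of a 1-azadiene, giving a dienamine.

Both reactions share one frame: a five-membered ring of carbon atoms whose ring double bond joins C3 and C5. C3 carries the methyl carbon C9, which bears the transferred hydrogen H9. C5 carries the imine carbon C2, and C2 is double-bonded to N1. In each reaction H9-C9 breaks and H9-N1 forms in the same step. Along the chain, C9-C3 rises to a double bond, C3-C5 drops to a single bond, C5-C2 rises to a double bond, and C2-N1 drops to a single bond. The one group that is changed is the substituent on N1, and it stands directly on the atom that receives H9. In the 4-pyridyl member, N1 is bonded to the pyridine ring carbon opposite the ring nitrogen. In the cyclobutyl member, N1 is bonded to a carbon of a saturated four-membered ring. Each product keeps its group on N1, which now also carries the former H9. In each product, C9 is a methylene end on C3, and a double bond joins C5 to C2 outside the ring.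

Which barrier is the lower is said only for gaps over 1.0 kcal/mol; for either member a barrier is the height above the reactant at its lowest located minimum; each structure is the one optimised at B3LYP-D3(BJ)/def2-SVP, whatever the level of its energy; the kind of energy and the medium stay the same throughout: electronic energy, in the gas phase. The 4-pyridyl member's barrier stands at 28.5 kcal/mol and the cyclobutyl member's at 33.4 kcal/mol at M06-2X/def2-TZVP; the gap is 4.9 kcal/mol, and the lower barrier is the 4-pyridyl member's. At ωB97M-V/def2-TZVP one finds a barrier of 29.5 kcal/mol for the 4-pyridyl member and of 33.7 kcal/mol for the cyclobutyl member: the two lie 4.2 kcal/mol apart, and the 4-pyridyl member has the lower barrier. With the change of level the 4-pyridyl member's barrier moves by +1.0 kcal/mol and the cyclobutyl member's by +0.3 kcal/mol; the gap between the two, counted as the cyclobutyl member's barrier less the 4-pyridyl member's, changes from +4.9 kcal/mol to +4.2 kcal/mol, by 0.7 kcal/mol. Over 97 counted pairs, made of 87 reactions of this class, a barrier's move has a median size of 0.6 kcal/mol, a gap's move one of 0.2 kcal/mol, and eight of ten gaps move by no more than 0.5 kcal/mol; among the 62 pairs with a called gap at M06-2X/def2-TZVP the order is the same at ωB97M-V/def2-TZVP for 59, the other way round for none and too close to call for 3; the count takes in this pair too. With a further pair of the class in view, the gap at M06-2X/def2-TZVP stands for the gap at ωB97M-V/def2-TZVP, give or take 0.5 kcal/mol in eight cases of ten; a single barrier is another matter: its median move, 0.6 kcal/mol, is at least twice the gap's, 0.2 kcal/mol; what is counted is what the change of level does to a pair's gap, not the error of either level. The gap of this pair moves by 0.7 kcal/mol, which lies beyond the 0.5 kcal/mol that covers eight cases of ten; the pair's order holds: the 4-pyridyl member has the lower barrier at M06-2X/def2-TZVP and at ωB97M-V/def2-TZVP.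

How often such an estimate holds was counted on some computed cases of the class; for further cases it may hold less often.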